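`C[C:1]1=[C:2](c2ccccc2)[C@@:10]2(F)[C:7](=O)[O:5][C@@H:3]1[CH:4]=[CH:6]2>>O=[C:7]=[O:5].C[c:1]1[cH:3][cH:4][cH:6][c:10](F)[c:2]1-c1ccccc1`

`C[C:1]1=[C:2](Br)[C@@:10]2(F)[C:7](=O)[O:5][C@@H:3]1[CH:4]=[CH:6]2>>O=[C:7]=[O:5].C[c:1]1[cH:3][cH:4][cH:6][c:10](F)[c:2]1Br`

The two reactions shown share their class: either one, taken from left to right as drawn, is a retro-Diels-Alder loss of carbon dioxide from the bicyclic adduct of a 2-pyrone and an alkyne.

In both members the left-hand side is one bicyclic molecule with two bridgehead atoms, C3 and C10, joined by three bridges of two atoms each: C1 and C2, linked by a double bond; C4 and C6, also linked by a double bond; and O5 and C7, where C7 carries a carbonyl oxygen as well. C10 bears a fluorine atom, C1 a methyl group and C3 a hydrogen atom. The right-hand side of each reaction holds two separate molecules: carbon dioxide, made up of C7, O5 and the carbonyl oxygen, and a benzene ring of C1, C2, C10, C6, C4 and C3. C10-C7 and C3-O5 break. O5-C7 rises to a double bond within carbon dioxide. C10-C6, C10-C2, C4-C3 and C3-C1, single on the left, gain double-bond character as bonds of the benzene ring; C2-C1 and C6-C4, double on the left, are bonds of that ring on the right.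

The changed group sits on C2 on both sides: the phenyl member has a phenyl group there, the bromo member a bromine atom. C2 is an atom of the ring bonds C10-C2 and C2-C1, and neither bond that breaks ends on it. It stands next to C10, an end of the broken C10-C7, and two bonds from C3, an end of the broken C3-O5, by way of C1.

Gas phase and electronic energy are common to the four reaction energies; lower means more negative or less positive, and a lower member is named only where the two differ by more than 1.0 kcal/mol; the four numbers rest on the structures optimised at B3LYP-D3(BJ)/def2-SVP; one definition serves both members: right-hand side less left-hand side, taken between the separate, relaxed molecules of the two sides.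

The phenyl member has a reaction energy of -46.5 kcal/mol at M06-2X/def2-TZVP, the bromo member one of -49.2 kcal/mol: a difference of 2.7 kcal/mol, and the bromo member lies lower.

At ωB97M-V/def2-TZVP the phenyl member shows a reaction energy of -44.1 kcal/mol, the bromo member one of -46.6 kcal/mol; the difference comes to 2.5 kcal/mol, and the lower value belongs to the bromo member.

Run the bromo member's reaction forwards and the phenyl member's backwards, on paper: the energy of that exchange is the bromo member's reaction energy less the phenyl member's.

Putting ωB97M-V/def2-TZVP in place of M06-2X/def2-TZVP shifts the phenyl member's reaction energy by +2.4 kcal/mol and the bromo member's by +2.6 kcal/mol; with its sign, the difference is -2.7 kcal/mol before and -2.5 kcal/mol after the change, 0.2 kcal/mol apart.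

From 247 reactions of this class 329 pairs were formed and counted: the median sizes are 2.7 kcal/mol for the shift of a reaction energy and 0.2 kcal/mol for the change of a difference; in eight pairs out of ten the change stays at 0.3 kcal/mol or less; a lower member is named at M06-2X/def2-TZVP in 245 pairs; at ωB97M-V/def2-TZVP that member stays lower in 231, gives way in none, and the call is too close in 14; the pairs counted for the class include this pair.

Given a further pair from this class, the difference at M06-2X/def2-TZVP serves as the estimate at ωB97M-V/def2-TZVP, to within 0.3 kcal/mol eight times out of ten; the lower member stays the lower in 231 of 245 pairs that can be ranked; a difference changes by 0.2 kcal/mol in the median, a reaction energy on its own shifts by 2.7 kcal/mol: at least twice as much; the accuracy of either level is not what these counts test.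

The rule, applied to this pair, misses by 0.2 kcal/mol, within the 0.3 kcal/mol allowed; the bromo member stays the lower member, at M06-2X/def2-TZVP and at ωB97M-V/def2-TZVP.

How often such an estimate holds was counted on some computed cases of the class; for further cases it may hold less often.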